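Question: how high is the barrier of this step, and what does that number depend on?

The ring in which the bonds change has six atoms, and the labelled reaction names them: `C/[CH:2]=[CH:8]/[CH:1]=[O:4].C[C:6](C)=[CH:5]c1ccco1>>C[C@H:2]1[CH:8]=[CH:1][O:4][C:6](C)(C)[C@@H:5]1c1ccco1`. C2, C8, C1 and O4 belong to `C/[CH:2]=[CH:8]/[CH:1]=[O:4]`, while C5 and C6 belong to `C[C:6](C)=[CH:5]c1ccco1`. C2-C5 forms and O4-C6 forms, and these two new bonds close the ring. C2-C8 drops to a single bond, C8-C1 rises to a double bond, C1-O4 drops to a single bond, and C5-C6 drops to a single bond. The transition state of this step is exo.

As drawn, from left to right, this step is a hetero-Diels-Alder reaction of a heterodiene with an alkene.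

One saddle point connects these structures, yet several numbers can be quoted as its barrier. Which kind of energy is meant, and from which starting point is it counted?

The setting, unless another is named: electronic energy, ωB97M-V/def2-TZVP//B3LYP-D3(BJ)/def2-SVP, the gas phase, with a barrier measured from the separated molecules. The calculation assigns the step a 23.9 kcal/mol barrier at ωB97M-V/def2-TZVP//B3LYP-D3(BJ)/def2-SVP in the gas phase, in electronic energy, above the separated molecules.

What happens when the bare electronic energy gives way to the other kinds? The first of them brings a 25.7 kcal/mol barrier at ωB97M-V/def2-TZVP//B3LYP-D3(BJ)/def2-SVP in the gas phase, in electronic energy with zero-point energy, above the separated molecules. Enthalpy comes next, with a 24.7 kcal/mol barrier at ωB97M-V/def2-TZVP//B3LYP-D3(BJ)/def2-SVP in the gas phase, in enthalpy, above the separated molecules. The step then carries a 39.8 kcal/mol barrier at ωB97M-V/def2-TZVP//B3LYP-D3(BJ)/def2-SVP in the gas phase, in free energy (harmonic, 1 atm), above the separated molecules.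

The soft vibrations can be handled in another way. The treatment after Grimme places the entropy of each vibration between that of a harmonic oscillator and that of a free rotor, closer to the rotor the softer the vibration is, while zero-point energy and enthalpy stay harmonic. This treatment yields a 40.2 kcal/mol barrier at ωB97M-V/def2-TZVP//B3LYP-D3(BJ)/def2-SVP in the gas phase, in free energy (low modes after Grimme, 1 atm), above the separated molecules.

The standard state is the remaining choice. The harmonic treatment now yields a 37.9 kcal/mol barrier at ωB97M-V/def2-TZVP//B3LYP-D3(BJ)/def2-SVP in the gas phase, in free energy (harmonic, 1 M), above the separated molecules. The treatment of low modes yields a 38.3 kcal/mol barrier at ωB97M-V/def2-TZVP//B3LYP-D3(BJ)/def2-SVP in the gas phase, in free energy (low modes after Grimme, 1 M), above the separated molecules.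

Every count so far began at the separated molecules. Where else can the count begin? The calculation also offers a 28.9 kcal/mol barrier at ωB97M-V/def2-TZVP//B3LYP-D3(BJ)/def2-SVP in the gas phase, in electronic energy, above the complex of the two partners. The same complex serves as zero for a 33.2 kcal/mol barrier at ωB97M-V/def2-TZVP//B3LYP-D3(BJ)/def2-SVP in the gas phase, in free energy (harmonic, 1 M), above the complex of the two partners.

How far apart do the two zeros lie? Counted from the complex of the two partners the barrier in electronic energy at B3LYP-D3(BJ)/def2-SVP in the gas phase is 7.7 kcal/mol higher than counted from the separated molecules. One caution: in a basis of this size each partner borrows the other's basis functions once the two are close, which lowers the complex and the transition state by a few kcal/mol against the separated molecules (basis-set superposition).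

Where does the step lead? The step has a -24.8 kcal/mol reaction energy at ωB97M-V/def2-TZVP//B3LYP-D3(BJ)/def2-SVP in the gas phase, in electronic energy, between the minima at the two ends of the path. It also has a -18.2 kcal/mol reaction energy at B3LYP-D3(BJ)/def2-SVP in the gas phase, in electronic energy, between the minima at the two ends of the path.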